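In `[CH:5]#[N+:2][CH2-:4].CO/[CH:9]=[CH:3]/C>>CO[C@H:9]1[CH:5]=[N:2][CH2:4][C@@H:3]1C`, the bonds to be made are C5-C9 and C4-C3, and no bond is broken outright. As drawn, from left to right, this step is a 1,3-dipolar cycloaddition of a nitrile ylide to an alkene. On the left stands the nitrile ylide `[CH:5]#[N+:2][CH2-:4]`: C5 is a terminal carbon with one hydrogen, triple-bonded to N2, which carries the positive charge, and N2 is joined to C4, a methylene carbon carrying the negative charge. Its partner is `C/[CH:3]=[CH:9]/OC`, an open-chain alkene with a trans double bond between C9 and C3: C9 bears a methoxy group and one hydrogen, C3 a methyl group and one hydrogen. On the right stands one neutral molecule, `CO[C@H:9]1[CH:5]=[N:2][CH2:4][C@@H:3]1C`, with a five-membered ring of C9, C5, N2, C4 and C3. The new bond C5-C9 joins the terminal carbon of the ylide to the methoxy-bearing carbon, and C4-C3 closes the ring at the methyl-bearing carbon. C9-C3 drops to a single bond. The triple bond at N2 is a double bond to C5 in the ring, and both formal charges are gone. By reaction energy is meant the difference between the separate, relaxed molecules of the two sides; one set of geometries, optimised at B3LYP-D3(BJ)/def2-SVP, serves both levels; the energies are electronic, in the gas phase. For this step the calculation gives a reaction energy of -58.7 kcal/mol at B3LYP/def2-SVP and of -64.3 kcal/mol at B3LYP-D3(BJ)/def2-SVP: the reaction energy shifts by -5.6 kcal/mol. In this class, with 262 steps counted, the same change of level shifts the reaction energy by -7.4 kcal/mol in the median, by -9.0 kcal/mol to -6.1 kcal/mol in eight of ten; among those counted, this step lies over that span. On a further step of the class, its reaction energy at B3LYP/def2-SVP less 7.4 kcal/mol stands for the one at B3LYP-D3(BJ)/def2-SVP, allowing 1.6 kcal/mol, that span's farthest reach from its median; such a margin covers the move from one level to the other and says nothing of the error left at the second. For this step the rule yields -58.7 kcal/mol less 7.4 kcal/mol, that is -66.1 kcal/mol; the calculation at B3LYP-D3(BJ)/def2-SVP has -64.3 kcal/mol, a gap of 1.8 kcal/mol, outside the margin. On the same geometries the more reliable ωB97M-V/def2-TZVP gives this step a reaction energy of -71.4 kcal/mol.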